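`C[C:7](=[N:4][CH2:8][CH2:2]C)[CH3:3]`

Two methyl groups sit on the imine carbon C7 of `C[C:7](=[N:4][CH2:8][CH2:2]C)[CH3:3]`, and one of them, C3, carries the hydrogen H3. The nitrogen N4 is doubly bonded to C7 and singly bonded to a propyl chain. The methylene carbon C8 of that chain stands on N4, the methylene carbon C2 stands next to C8, and a terminal methyl group sits on C2. The step under discussion is `C[C:7](=[N:4][CH2:8][CH2:2]C)[CH3:3]>>C[C:7]([N:4]=[CH2:8])=[CH2:3].C[CH3:2]`.

As drawn, C3-H3 and C8-C2 break, and C2-H3 forms. C3-C7 rises to a double bond, C7-N4 drops to a single bond, and C8-N4 rises to a double bond. Two fragments leave the step: ethane, made up of C2, its methyl group and H3, and `[CH2:8]=[N:4][C:7](=[CH2:3])C`, whose new carbon-carbon double bond stands next to its carbon-nitrogen double bond. In the transition state the reacting atoms H3, C3, C7, N4, C8 and C2 form a ring of six atoms. The drawn structures settle which bonds are involved; how the changes are timed and what they cost must at this stage remain matters of expectation.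

From these structures one would expect a pericyclic elimination of ethane. The forecaster reasoned that the imine nitrogen should ease the shift of electrons toward C8. The forecaster argued that the cleavage of a carbon-carbon bond should still be costly. From those two considerations the forecaster inferred a value for the barrier. The forecaster reasoned that the lightness of the hydrogen should put its transfer ahead of the heavy-atom cleavage. It expected the bond to C3 to weaken as soon as C7 started to build double-bond character. It thought C8-C2 would lengthen only late. The forecaster concluded that C2-H3 would form before C8-C2 was fully broken. The forecaster pictured a single concerted stage with a central transition state. The hydrogen would stand roughly midway at the saddle.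

Two conventions apply to everything that comes next. Barriers are counted from the minimum at the reactant end of the path; unless something else is named they are given in electronic energy, in the gas phase, at B3LYP-D3(BJ)/def2-SVP. By bond order is meant the Wiberg bond order in the IAO basis, by charge the IAO charge.

Along the path, the atoms to watch are H3, between C3 and C2, and the pair C8 and C2. In the calculation, at 26% of the stretch of the path in which the bonds change the electronic energy at B3LYP-D3(BJ)/def2-SVP in the gas phase is 52.9 kcal/mol above the minimum at the reactant end of the path, with C2-H3 at 1.85 Å (bond order 0.06), C3-H3 at 1.11 Å (0.87), C8-C2 at 2.15 Å (0.79). C8-C2 thus lengthens earlier than the forecaster expected.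

The next question is where the saddle point stands within this stretch. The transition state lies at 59% of the stretch of the path in which the bonds change. The blind forecast that the transition state would be central holds: judged by how far the bond changes have come, the transition state is central.

How high does that saddle point stand? The saddle point carries a 73.6 kcal/mol barrier in electronic energy above the minimum at the reactant end of the path at B3LYP-D3(BJ)/def2-SVP in the gas phase. Beside it stands a 79.5 kcal/mol barrier in electronic energy above the minimum at the reactant end of the path at ωB97M-V/def2-TZVP//B3LYP-D3(BJ)/def2-SVP in the gas phase. Regarding the height, the blind forecast of 48.0 kcal/mol for the barrier in electronic energy above the minimum at the reactant end of the path at B3LYP-D3(BJ)/def2-SVP in the gas phase lies 25.6 kcal/mol under the calculated value.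

Do the bonds change in concert or one by one? The measure to look at is the place on the path where each change reaches its midpoint. C8-C2 reaches half of its change at 52% of the stretch of the path in which the bonds change, C3-H3 reaches half of its change at 59% of that stretch, and C2-H3 reaches half of its change at 60% of that stretch. At the transition state, C3-H3 and C2-H3 are about equally far along. In the matter of sequence, the blind forecast that C2-H3 would change before C8-C2 along the path has the numbers leaning against it: they put C8-C2 ahead, though not by enough on every measure for a firm call. The forecast that the path would run in one stage holds: along the path the bonds change in one stage.

Past the saddle point, the same atoms remain the ones to inspect. Here at 99% of the stretch of the path in which the bonds change the electronic energy at B3LYP-D3(BJ)/def2-SVP in the gas phase is 47.3 kcal/mol above the minimum at the reactant end of the path, with C2-H3 at 1.09 Å (bond order 0.90), C3-H3 at 1.90 Å (0.05), C8-C2 at 2.57 Å (0.04). The point at 99% of that stretch is not the path's end: its energy stands 24.3 kcal/mol above the minimum at the product end of the path. The step carries a 23.0 kcal/mol reaction energy in electronic energy between the minima at the two ends of the path at B3LYP-D3(BJ)/def2-SVP in the gas phase.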